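Notes to self, azide plus alkene step. The azide `C[Si](C)(C)[N:1]=[N+:2]=[N-:5]` has a trimethylsilyl group on N1, and its nitrogen chain runs N1, N2, N5, with a formal plus on N2 and a formal minus on N5. N5 carries no substituent at all. The alkene `C[C:3]([N+](=O)[O-])=[CH2:8]` has its double bond between C3 and C8. C3 bears a methyl group and the nitro group, and C8 is a bare methylene end with two hydrogens. So each partner has one substituted end and one open end: N1 and C3 carry the groups, N5 and C8 carry none.

Written out, the step is `C[Si](C)(C)[N:1]=[N+:2]=[N-:5].C[C:3]([N+](=O)[O-])=[CH2:8]>>C[Si](C)(C)[N:1]1[N:2]=[N:5][CH2:8][C@:3]1(C)[N+](=O)[O-]`. Reading the drawing: N1-C3 forms and N5-C8 forms, so the two substituted ends get joined to each other and the two open ends likewise. Two bonds form and none breaks. C3-C8 drops to a single bond, and N1-N2 drops to a single bond. The product `C[C@:3]1([N+](=O)[O-])[CH2:8][N:5]=[N:2][N:1]1[Si](C)(C)C` is a five-membered ring. The ring runs N1, N2, N5, C8, C3 and back to N1. N1 keeps the silyl group, C3 keeps the nitro group and the methyl group, and those two atoms are now ring neighbours. C3 also has four different substituents, and the drawing gives it a defined configuration.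

The step drawn here, read from left to right, is a 1,3-dipolar cycloaddition of an azide to an alkene.

Conventions for these notes: energies are given in electronic energy at B3LYP-D3(BJ)/def2-SVP in the gas phase and a barrier is counted from the complex of the two partners, unless something else is named. Bond orders are Wiberg bond orders in the IAO basis and charges are IAO charges.

Still open: how high the climb is, and where its top lies in the stretch where the bonds change. The pairs to look at are N1 with C3 and N5 with C8. Along the path, once 24% of the stretch of the path in which the bonds change lies behind, the electronic energy at B3LYP-D3(BJ)/def2-SVP in the gas phase has come to 16.7 kcal/mol above the complex of the two partners; N1-C3 measures 2.35 Å (bond order 0.13), N5-C8 measures 2.25 Å (0.18).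

Where does the transition state lie? The transition state comes at 48% of the stretch of the path in which the bonds change. How high is the climb to that point? The calculation finds a barrier that comes to 22.6 kcal/mol above the complex of the two partners, in electronic energy at B3LYP-D3(BJ)/def2-SVP in the gas phase. Beside it stands a barrier that comes to 26.2 kcal/mol above the complex of the two partners, in electronic energy at ωB97M-V/def2-TZVP//B3LYP-D3(BJ)/def2-SVP in the gas phase.

Is this transition state early, central or late? Early or late is judged here by the bond orders: on average the two forming bonds have come 40% of their way at the transition state (early under 40%, late over 60%), which makes it central; the place on the way, in per cent of the stretch, is a second measure. The path runs in one stage.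

Now N1-C3 and N5-C8 on the other side of the saddle: once 76% of the stretch of the path in which the bonds change lies behind, the electronic energy at B3LYP-D3(BJ)/def2-SVP in the gas phase has come to 10.8 kcal/mol above the complex of the two partners; N1-C3 measures 1.86 Å (bond order 0.68), N5-C8 measures 1.63 Å (0.86).

The point at 76% of that stretch is not the path's end: its energy stands 23.4 kcal/mol above the minimum at the product end of the path. The step as a whole has a -12.6 kcal/mol reaction energy between the minima at the two ends of the path, in electronic energy at B3LYP-D3(BJ)/def2-SVP in the gas phase.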